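I begin with the drawing: `CS/[CH:5]=[CH:2]/[CH:9]=[CH2:1].c1coc([CH:6]=[O:4])n1>>CS[C@@H:5]1[CH:2]=[CH:9][CH2:1][O:4][C@@H:6]1c1ncco1`. The group on C5 is methylthio, with sulfur bonded straight to C5. C1 is an unsubstituted methylene end. The aldehyde carbon C6 carries the oxazole ring. C5 is a reacting atom. The change therefore sits right on an atom that takes a new bond. The other member is `[CH2:1]=[CH:9]/[CH:2]=[CH:5]/COC`, with the same aldehyde `O=Cc1ncco1`: methoxymethyl on C5, and a saturated carbon between C5 and the oxygen.

What must happen? C5-C6 forms and C1-O4 forms. C6-O4 drops to a single bond. C2-C9 rises to a double bond. C5-C2 drops to a single bond, and C9-C1 drops to a single bond. The reacting atoms form a ring of six at an endo transition state, in both members.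

Now the effect of the group. The forecaster pictured the oxazole aldehyde as the acceptor and the diene as the donor. It reasoned that added electron richness in the diene would ease the reaction. The forecaster thought the sulfur lone pair would conjugate with the diene and enrich it. It judged that the saturated carbon would leave the methoxymethyl group nearly neutral. The forecaster reasoned that the directional help of sulfur would be partly wasted in this orientation. The forecaster concluded that the methylthio member would have the lower barrier, and it guessed a definite gap in its favour.

Here the level is ωB97M-V/def2-TZVP//B3LYP-D3(BJ)/def2-SVP in the gas phase, energies are told in electronic energy and a barrier is measured from the separated molecules, save where something else is named. The blind forecast that the methylthio member would have the lower barrier does not hold: the barrier in electronic energy above the separated molecules at ωB97M-V/def2-TZVP//B3LYP-D3(BJ)/def2-SVP in the gas phase for the methylthio member, 22.9 kcal/mol, is higher than that for the methoxymethyl member, 20.6 kcal/mol. On the size of the gap, the blind forecast of 2.0 kcal/mol for the gap by which the methylthio member would lie below the other, both barriers taken in electronic energy above the separated molecules at ωB97M-V/def2-TZVP//B3LYP-D3(BJ)/def2-SVP in the gas phase, came out 4.3 kcal/mol too large. I carry one difference forward: the barrier in electronic energy above the separated molecules at ωB97M-V/def2-TZVP//B3LYP-D3(BJ)/def2-SVP in the gas phase of the methoxymethyl member lies 2.3 kcal/mol below that of the methylthio member.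

Now I look inside each transition state. The bond orders are of Wiberg's kind, in the IAO basis, at B3LYP-D3(BJ)/def2-SVP. The group sits on C5. I take C5-C6 now. C5-C6 at the transition state of the methoxymethyl member, 2.15 Å, is shorter than that bond at the transition state of the methylthio member, 2.22 Å. The share of its change in bond order that C5-C6 has made at the transition state of the methylthio member, 37%, and that at the transition state of the methoxymethyl member, 42%, are about the same.

I move to the unsubstituted end and to C1-O4. C1-O4 at the transition state of the methylthio member, 1.84 Å, is shorter than that bond at the transition state of the methoxymethyl member, 1.92 Å. The share of its change in bond order that C1-O4 has made at the transition state of the methylthio member, 50%, is larger than that at the transition state of the methoxymethyl member, 44%. Within the methoxymethyl member, C1-O4 and C5-C6 are about equally far along at the transition state of the methoxymethyl member. I note the position on the path as well: the transition state is central in both members.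

Where does the step end? Each member closes a six-membered ring, `CS[C@@H]1C=CCO[C@@H]1c1ncco1` for methylthio and `COC[C@@H]1C=CCO[C@@H]1c1ncco1` for methoxymethyl. The reaction energy in electronic energy between the separate, relaxed molecules of the two sides at ωB97M-V/def2-TZVP//B3LYP-D3(BJ)/def2-SVP in the gas phase for the methylthio member, -25.3 kcal/mol, is higher than that for the methoxymethyl member, -27.4 kcal/mol. One further pair of barriers belongs here: the barrier in electronic energy above the separated molecules at B3LYP-D3(BJ)/def2-SVP in the gas phase for the methoxymethyl member, 14.8 kcal/mol, is lower than that for the methylthio member, 16.4 kcal/mol.

I have the distances and the barriers in hand. Does the C1-O4 distance at the transition state go along with the barrier here?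

In this pair the lower barrier in electronic energy above the separated molecules at ωB97M-V/def2-TZVP//B3LYP-D3(BJ)/def2-SVP in the gas phase goes with the longer C1-O4 distance at the transition state.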